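Start with the groups, as you can read them off the drawing. In `Cl/[CH:4]=[CH:6]\[CH:2]=[CH2:9]` a chlorine sits on C4, one end of the diene, and C9, the other end, is a bare methylene end. In `N#C[C:7]#[CH:8]` a cyano group sits on C7, and C8 carries a hydrogen. The product is `N#C[C:7]1=[CH:8][CH2:9][CH:2]=[CH:6][C@@H:4]1Cl`, with a ring of six carbons. The step drawn here, read from left to right, is a Diels-Alder reaction with an alkyne as the dienophile.

What is new on the product side? The new bonds are C9-C8 and C4-C7. What is gone? No pair of bonded atoms comes apart. C9-C2 drops to a single bond, C6-C4 drops to a single bond, and C2-C6 rises to a double bond. C8-C7, triple in the alkyne, is a double bond in the ring. And what sits at the reacting atoms now? C4 holds the chlorine and one hydrogen and is a stereocentre as drawn, C7 holds the cyano group, and C9 is a methylene group.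

Both levels are run on one set of geometries, from B3LYP-D3(BJ)/def2-SVP; a reaction energy is the difference between the separate, relaxed molecules of the two sides; the energies are electronic, in the gas phase. This step's reaction energy reads -66.3 kcal/mol at B3LYP-D3(BJ)/def2-SVP and -60.2 kcal/mol at B3LYP-D3(BJ)/def2-TZVP: the reaction energy shifts by +6.1 kcal/mol. Among the 121 steps counted for this class, the shift has its median at +5.7 kcal/mol; +4.9 kcal/mol to +8.3 kcal/mol holds eight of ten; among those counted, this step lies inside that span. Given a further step of the class, its reaction energy at B3LYP-D3(BJ)/def2-SVP plus 5.7 kcal/mol stands for the one at B3LYP-D3(BJ)/def2-TZVP, usually to within 2.6 kcal/mol, that span's farthest reach from its median; that margin is on the change of level alone. This step by the rule: -66.3 kcal/mol plus 5.7 kcal/mol comes to -60.6 kcal/mol, against -60.2 kcal/mol at B3LYP-D3(BJ)/def2-TZVP; the two values lie 0.4 kcal/mol apart, inside the margin.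

How often such an estimate holds was counted on some computed cases of the class; for further cases it may hold less often.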